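The reactant is an open-chain enol whose alkene carries a hydroxyl group at one end and, at the other, a methyl group and a propylamino group; the product is drawn as an iminium ion bearing a carbanionic methylene on nitrogen, with a secondary alcohol next to the iminium carbon.

`C/[C:7](=[CH:1]/O)[NH:8][CH2:4][CH2:5]C>>C/[C:7]([C@H:1](O)[CH2:5]C)=[NH+:8]/[CH2-:4]`

Within a ring of five reacting atoms, C5-C1 forms and C4-C5 breaks, and the ethyl part of the propyl chain ends up on the hydroxyl-bearing carbon.

In e, and in the order reactant end of the path, transition state, product end, the labelled atoms bear these IAO charges, at B3LYP-D3(BJ)/def2-SVP: C4 -0.12, -0.26, -0.39; C5 -0.24, -0.30, -0.23; C1 0.04, 0.03, 0.10; C7 0.00, -0.02, -0.08; N8 -0.39, -0.18, -0.08.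

C4 is the methylene of the propyl chain bonded directly to nitrogen, drawn with a formal negative charge in the product; on the way to the transition state C4 has become more negative by 0.14 e: the largest such shift among the labelled atoms. N8 is the amine nitrogen, placed between that methylene and the methyl-bearing alkene carbon and drawn with a formal positive charge in the product; among the labelled atoms N8 has become more positive by 0.21 e on the way to the transition state, more than any other.

Bond by bond, the Wiberg order (IAO basis, at B3LYP-D3(BJ)/def2-SVP) at the reactant end of the path, the transition state, the product end: C5-C1 0.00, 0.42, 0.98; C4-C5 1.00, 0.42, 0.02; C4-N8 1.00, 1.28, 1.39; C7-C1 1.75, 1.40, 1.01; N8-C7 1.03, 1.21, 1.36.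

C5, the middle methylene of the propyl chain, is the atom common to the bond to its old neighbour and the bond to the enol carbon C1, and among the bonds that form or break the one furthest along at the transition state is C4-C5, which breaks, at 59% of its change in bond order; the one least far along is C5-C1, which forms, at 43%. Over the bonds that form or break (C5-C1 and C4-C5), and not over those that only change their order, the synchronicity at the transition state comes to 0.84; at 1 all of them would have gone through the same share of their change in bond order. The Wiberg orders of an atom's own changing bonds, summed at the reactant end of the path, then at the transition state, then at the product end: C4 (C4-C5 and C4-N8): 2.00, 1.70, 1.41, with a value at the transition state that is neither its lowest nor its highest by as much as 0.10; N8 (C4-N8 and N8-C7): 2.03, 2.49, 2.75, with a value at the transition state that is neither its lowest nor its highest by as much as 0.10.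

For this migration of the ethyl group from the methylene on nitrogen to the enol carbon, the computed path has a barrier of 89.7 kcal/mol in electronic energy above the minimum at the reactant end of the path at ωB97M-V/def2-TZVP//B3LYP-D3(BJ)/def2-SVP in the gas phase.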